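In the reaction `C[CH:8](C)[CH2:9][NH:1][CH2:4]N>>N/[CH:4]=[NH+:1]\[CH2-:9].C[CH2:8]C`, two methyl groups sit on C8 and an amino group sits on C4. Steps of two public data sets, computed anew, with the same pattern of forming, breaking and order-changing bonds between the same elements make up its class.

What is the reactant? It is a single open chain with no ring. C8 bears its two methyl groups, one hydrogen and C9. C9 is a methylene carbon joined to C8 and to N1. N1 is an amine nitrogen with one hydrogen of its own, and it links C9 to C4. C4 bears H4, a second hydrogen, the amino group and N1, which places two nitrogen atoms on one carbon.

How far apart are the two carbons that exchange partners? Along the chain, N1 and C9 stand between C4 and C8.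

Which bonds change? C8-C9 breaks. C4-H4 breaks. C8-H4 forms. C4-N1 rises to a double bond. These changes belong to one step, and they involve five atoms: C4, C8, C9, N1 and H4.

What comes out? Two molecules do. One is propane, `C[CH2:8]C`, in which C8 now bears the former H4 in place of C9. The other is `[CH2-:9]/[NH+:1]=[CH:4]\N`, with a new double bond between C4 and N1. In it, C9 is a methylene end with a formal negative charge, N1 has a formal positive charge, and C4 bears one hydrogen and the amino group. The two formal charges cancel, and this molecule is neutral as drawn.

Geometries from B3LYP-D3(BJ)/def2-SVP; on them electronic energies in the gas phase, barriers from the minimum at the reactant end of the path.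

At M06-2X/def2-TZVP this step's barrier is 85.3 kcal/mol, at ωB97M-V/def2-TZVP 85.7 kcal/mol: a move by +0.4 kcal/mol. Over 79 steps of the class, computed alike, that change has a median of +0.4 kcal/mol; its middle eight tenths run from -0.1 kcal/mol to +0.8 kcal/mol: this step lies inside that span. The class's median move, +0.4 kcal/mol, is small: what counts on a next step of this class computed alike is the allowance: the barrier at M06-2X/def2-TZVP with the median added came within 0.5 kcal/mol of the barrier at ωB97M-V/def2-TZVP in eight of ten or more of these steps. For this step too the sum came within the allowance: 85.7 kcal/mol, 0.0 kcal/mol from its barrier at ωB97M-V/def2-TZVP; without the median added the miss is 0.4 kcal/mol; this step is one of the 79 steps counted.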